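In `CC[C:6]#[N+:7][N-:8]C.CCS(=O)(=O)[C:5]#[N:1]>>CCS(=O)(=O)[c:5]1[n:8](C)[n:7][c:6](CC)[n:1]1`, an ethyl group sits on C6 and a methyl group on N8 of one molecule, while an ethylsulfonyl group sits on C5 of the other and N1 carries no substituent. As drawn, from left to right, this step is a 1,3-dipolar cycloaddition of a nitrile imine to a nitrile. The nitrile imine `CC[C:6]#[N+:7][N-:8]C` has the chain C6, N7, N8, with a triple bond from C6 to N7, a formal positive charge on N7 and a formal negative charge on N8. The nitrile `CCS(=O)(=O)[C:5]#[N:1]` is ethanesulfonyl cyanide: its sulfur atom bears two oxygens and the ethyl group and is joined to C5, which is triply bonded to N1. The product `CC[c:6]1[n:1][c:5](S(=O)(=O)CC)[n:8](C)[n:7]1` is a neutral triazole, a five-membered ring of two carbons and three nitrogens. Two new bonds join the molecules: C6-N1 forms between the carbon end of the nitrile imine and the nitrogen of the nitrile, and N8-C5 forms between the methyl-bearing nitrogen and the carbon that bears the sulfonyl group. No atom leaves either molecule, and the drawing shows no bond broken outright. C6-N7 and N1-C5, each triple on the left, are ring bonds on the right, double in the drawing with localised bonds. The formal charges of N7 and N8 are absent on the product side. Electronic energies in the gas phase are used throughout; a reaction energy is the difference between the separate, relaxed molecules of the two sides; only the level of the energy changes: the geometries are those of B3LYP-D3(BJ)/def2-SVP. For this step the calculation gives a reaction energy of -98.5 kcal/mol at B3LYP-D3(BJ)/def2-SVP and of -87.8 kcal/mol at B3LYP-D3(BJ)/def2-TZVP, a shift of +10.7 kcal/mol. In this class, with 63 steps counted, shifts run from +8.1 kcal/mol to +10.5 kcal/mol in eight cases of ten, with a median of +9.2 kcal/mol; this step, one of those counted, lies over that span. As to a further step of the class, add 9.2 kcal/mol to its reaction energy at B3LYP-D3(BJ)/def2-SVP to estimate the one at B3LYP-D3(BJ)/def2-TZVP, with a margin of 1.3 kcal/mol (how far the span above reaches from its median); the margin tells how well the one level can stand in for the other in this class, not how accurate either is. Worked on this step, -98.5 kcal/mol plus 9.2 kcal/mol makes -89.3 kcal/mol, against -87.8 kcal/mol at B3LYP-D3(BJ)/def2-TZVP; the difference, 1.5 kcal/mol, is outside the margin.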